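Start with what is drawn, and trust nothing else yet. In `CCC/[C:1](C)=[S+:5]/[O-:9]` the carbon C1 carries a propyl and a methyl group and is joined to S5. That sulfur has the positive formal charge and holds O9, which has the negative one. In `[CH:6]#[C:7]c1ccoc1` a furan ring sits on C7, and C6, at the end of the triple bond, carries a hydrogen atom.

What has to be known first? The fork itself. C1 and O9 are the two reacting ends of the first molecule, and the alkyne can meet them in two orientations. In the path called substituted carbon at carbon, C1-C7 forms and O9-C6 forms, which gives `CCC[C@:1]1(C)[S:5][O:9][CH:6]=[C:7]1c1ccoc1`. In the path called substituted carbon at oxygen, C1-C6 forms and O9-C7 forms, which gives `CCC[C@]1(C)C=C(c2ccoc2)OS1`. Written out with labels, the two reactions are `CCC/[C:1](C)=[S+:5]/[O-:9].c1cc([C:7]#[CH:6])co1>>CCC[C@:1]1(C)[S:5][O:9][CH:6]=[C:7]1c1ccoc1` and `CCC/[C:1](C)=[S+:5]/[O-:9].c1cc([C:7]#[CH:6])co1>>CCC[C@@:1]1(C)[S:5][O:9][C:7](c2ccoc2)=[CH:6]1`. Each product holds a five-membered ring with sulfur and oxygen side by side. C1-S5 drops to a single bond, and the triple bond of the alkyne drops to a double bond.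

What could be guessed from the structures alone? The forecaster reasoned that a substituent on the alkyne carbon bonding to C1 would run into the propyl and methyl groups. The forecaster argued that the furan-bearing C7 would do better bonding to the small, exposed O9. The forecaster thought that C1 would be the electrophilic end of the first molecule and O9 its nucleophilic end. It reasoned that the terminal C6 would be the nucleophilic site of the alkyne and C7 the better acceptor. The forecaster expected that the substituted carbon at oxygen path would have the lower barrier.

Energies are given in electronic energy at ωB97M-V/def2-TZVP//B3LYP-D3(BJ)/def2-SVP in the gas phase, unless something else is named, and a barrier is counted from the separated molecules. Turning to the two barriers, the blind forecast that the substituted carbon at oxygen path would have the lower barrier does not hold: the barrier in electronic energy above the separated molecules at ωB97M-V/def2-TZVP//B3LYP-D3(BJ)/def2-SVP in the gas phase on the substituted carbon at oxygen path, 23.8 kcal/mol, and that on the substituted carbon at carbon path, 24.7 kcal/mol, are about the same.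

What do the saddle points behind those two barriers look like? In each path the reacting atoms form a ring of five atoms at the transition state. How far has each new bond come there? An answer needs a measure: the bond orders are of Wiberg's kind, in the IAO basis, at B3LYP-D3(BJ)/def2-SVP. Take the bonds of one path at a time. C1-C7 has covered 26% of the way to its product bond order at the transition state of the substituted carbon at carbon path, and O9-C6 has covered 37% of the way to its product bond order. Then come the bonds of the other path. C1-C6 has covered 44% of the way to its product bond order at the transition state of the substituted carbon at oxygen path, and O9-C7 has covered 20% of the way to its product bond order.

Can the two barriers name a path at all? That depends on the width of the gap between them. The barrier in electronic energy above the separated molecules at ωB97M-V/def2-TZVP//B3LYP-D3(BJ)/def2-SVP in the gas phase of the substituted carbon at carbon path and that of the substituted carbon at oxygen path lie 0.9 kcal/mol apart, which counts as about the same. The substituted carbon at oxygen path and the substituted carbon at carbon path lie too close to name a winner.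

Where, then, do the two transition states differ, if they differ anywhere? How early or late do they stand? The transition state is early in both paths. How far have the forming bonds come overall? The mean share of their change in bond order that the two forming bonds have made at the transition state of the substituted carbon at oxygen path, 32%, and that at the transition state of the substituted carbon at carbon path, 31%, are about the same. And how evenly do the two forming bonds share the work? The synchronicity at the transition state of the substituted carbon at oxygen path, 0.62, is smaller than that at the transition state of the substituted carbon at carbon path, 0.83. Which of the two bonds stands ahead on the path with the substituted carbon at oxygen? At the transition state of the substituted carbon at oxygen path, O9-C7 is less advanced than C1-C6.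

What of the two products, each with its own ring? The reaction energy in electronic energy between the separate, relaxed molecules of the two sides at ωB97M-V/def2-TZVP//B3LYP-D3(BJ)/def2-SVP in the gas phase on the substituted carbon at oxygen path, -49.5 kcal/mol, is lower than that on the substituted carbon at carbon path, -46.8 kcal/mol.

One check remains for a sceptic: how do the barriers read in the second energy setting that the calculation offers? One path has a 13.9 kcal/mol barrier in electronic energy above the separated molecules at B3LYP-D3(BJ)/def2-SVP in the gas phase on the substituted carbon at carbon path. The other path has a 12.9 kcal/mol barrier in electronic energy above the separated molecules at B3LYP-D3(BJ)/def2-SVP in the gas phase on the substituted carbon at oxygen path.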